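Let us look at what sits on the reacting atoms in `C=C/[CH:5]=[CH:9]\[CH:3]=[C:2](\c1ccccc1)[CH2:7]C(F)(F)F>>C=C[CH2:5]/[CH:9]=[CH:3]\[C:2](c1ccccc1)=[CH:7]\C(F)(F)F`. C7 carries the trifluoromethyl group and the hydrogen H7, and its neighbour C2 carries the phenyl ring. At the far end of the chain, C5 carries a vinyl group. C3 and C9 stand between C2 and C5 and each bears one hydrogen.

Now we write the changes on the board. The bond C5-H7 forms and the bond C7-H7 breaks. Along the chain, C7-C2 rises to a double bond and C3-C9 rises to a double bond, while C2-C3 drops to a single bond and C9-C5 drops to a single bond. The step drawn here, read from left to right, is a [1,5]-sigmatropic hydrogen shift.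

How high should we draw the climb? The forecaster reasoned that the trifluoromethyl group and the phenyl-bearing alkene carbon would each weaken the C7-H7 bond somewhat, but it was mistaken about the trifluoromethyl group, which makes such a bond more acidic but no weaker. It reasoned that both would stabilise the partial charge and radical character of the transition state, probably wrongly for the trifluoromethyl group, which stabilises negative charge rather than radical character. It expected a barrier a little below that of a plain hydrocarbon.

And where should the step end? The forecaster reasoned that the conjugated triene would be interrupted at C5 and that this lost link would cost energy. It expected conjugation of the new double bond at C7 with the phenyl system to win part of that back. It thought a trifluoromethyl group would sit less happily on an alkene carbon. It concluded that the step should be endothermic.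

Time for energies. Energies are given in electronic energy at ωB97M-V/def2-TZVP//B3LYP-D3(BJ)/def2-SVP in the gas phase, unless something else is named, and a barrier is counted from the reactant at its lowest located minimum. The calculation finds a barrier in electronic energy above the reactant at its lowest located minimum at ωB97M-V/def2-TZVP//B3LYP-D3(BJ)/def2-SVP in the gas phase that comes to 43.8 kcal/mol. The blind forecast of 33.0 kcal/mol for the barrier in electronic energy above the reactant at its lowest located minimum at ωB97M-V/def2-TZVP//B3LYP-D3(BJ)/def2-SVP in the gas phase came out 10.8 kcal/mol too low.

We can also start the count elsewhere on the board, and from that second start we read a barrier in electronic energy above the minimum at the reactant end of the path at ωB97M-V/def2-TZVP//B3LYP-D3(BJ)/def2-SVP in the gas phase that comes to 37.9 kcal/mol.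

Next we keep the geometries and change the functional. On the geometries optimised at B3LYP-D3(BJ)/def2-SVP, the saddle point's and those of the minima on both sides, the barrier in electronic energy above the reactant at its lowest located minimum in the gas phase comes to 41.3 kcal/mol at B3LYP-D3(BJ)/def2-SVP, 44.9 kcal/mol at M06-2X/def2-TZVP, 41.0 kcal/mol at PBE0-D3(BJ)/def2-TZVP, 44.0 kcal/mol at ωB97X-D/def2-TZVP and 43.8 kcal/mol at ωB97M-V/def2-TZVP. Let us take the shifts one at a time. Set against B3LYP-D3(BJ)/def2-SVP, M06-2X/def2-TZVP//B3LYP-D3(BJ)/def2-SVP raises the barrier, counted from the reactant at its lowest located minimum, by 3.6 kcal/mol, both in electronic energy in the gas phase. Turning to the next functional, set against B3LYP-D3(BJ)/def2-SVP, ωB97X-D/def2-TZVP//B3LYP-D3(BJ)/def2-SVP raises the barrier, counted from the reactant at its lowest located minimum, by 2.7 kcal/mol, both in electronic energy in the gas phase. The remaining one completes our list: set against B3LYP-D3(BJ)/def2-SVP, PBE0-D3(BJ)/def2-TZVP//B3LYP-D3(BJ)/def2-SVP moves the barrier, counted from the reactant at its lowest located minimum, by 0.3 kcal/mol, which counts as about the same, both in electronic energy in the gas phase.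

That leaves where the step leads. The path ends in a 2.7 kcal/mol reaction energy in electronic energy between the minima at the two ends of the path at ωB97M-V/def2-TZVP//B3LYP-D3(BJ)/def2-SVP in the gas phase. We also find a 4.4 kcal/mol reaction energy in electronic energy between the minima at the two ends of the path at B3LYP-D3(BJ)/def2-SVP in the gas phase. We then have an 8.6 kcal/mol reaction energy in electronic energy between the separate, relaxed molecules of the two sides at ωB97M-V/def2-TZVP//B3LYP-D3(BJ)/def2-SVP in the gas phase. As to the balance between the two sides, the blind forecast of 4.0 kcal/mol for the reaction energy in electronic energy between the separate, relaxed molecules of the two sides at ωB97M-V/def2-TZVP//B3LYP-D3(BJ)/def2-SVP in the gas phase came out 4.6 kcal/mol too low.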